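The bonds that have to be made and broken come straight off this drawing: `COC(OC)[C-:7]([N+:8]#[C:3]C)[C:1](C)=[O:6]>>COC(OC)[c:7]1[n:8][c:3](C)[o:6][c:1]1C`. One bond forms, C3-O6, and no bond is drawn as breaking. The rest is a shuffle of the bonds already there. On the left, C7 carries the formal minus charge and N8 the formal plus, C3 sits on a triple bond to N8, and C1 is a ketone carbon with a double bond to O6. On the right, the charges are gone. C1-O6 drops to a single bond, C7-C1 rises to a double bond, and C3-N8 is drawn as a double bond in the ring. The product is a neutral five-membered ring. Going round it, one meets C7, N8, C3, O6 and C1, with the dimethoxymethyl group still on C7 and a methyl group each on C1 and C3.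

The step drawn here, read from left to right, is a ring closure of a C-acyl nitrile ylide to an oxazole.

As a chemist planning a route, I have three questions. How high is the hill on the way to closing C3-O6? Does that figure move when I go from bare electronic energy to the free energy I plan with? And where does the count start?

To put numbers on this, the level is ωB97M-V/def2-TZVP//B3LYP-D3(BJ)/def2-SVP in the gas phase and the energies are given in electronic energy, unless something else is named; a barrier is counted from the reactant at its lowest located minimum. The calculation places the saddle point at a barrier in electronic energy above the reactant at its lowest located minimum at ωB97M-V/def2-TZVP//B3LYP-D3(BJ)/def2-SVP in the gas phase that comes to 1.6 kcal/mol. The first correction leaves a barrier in electronic energy with zero-point energy above the reactant at its lowest located minimum at ωB97M-V/def2-TZVP//B3LYP-D3(BJ)/def2-SVP in the gas phase that comes to 1.1 kcal/mol.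

The enthalpy of activation is the heat content of the saddle point minus that of the reactant, with vibrational and thermal motion included. Next comes a barrier in enthalpy above the reactant at its lowest located minimum at ωB97M-V/def2-TZVP//B3LYP-D3(BJ)/def2-SVP in the gas phase that comes to 0.7 kcal/mol. For the kind of energy I plan with, the computed figure is a barrier in free energy (harmonic, 1 atm) above the reactant at its lowest located minimum at ωB97M-V/def2-TZVP//B3LYP-D3(BJ)/def2-SVP in the gas phase that comes to 1.5 kcal/mol. Treating the low modes another way gives a barrier in free energy (low modes after Grimme, 1 atm) above the reactant at its lowest located minimum at ωB97M-V/def2-TZVP//B3LYP-D3(BJ)/def2-SVP in the gas phase that comes to 1.4 kcal/mol. Changing the standard state gives a barrier in free energy (harmonic, 1 M) above the reactant at its lowest located minimum at ωB97M-V/def2-TZVP//B3LYP-D3(BJ)/def2-SVP in the gas phase that comes to 1.5 kcal/mol. With both changes in place, the step has a barrier in free energy (low modes after Grimme, 1 M) above the reactant at its lowest located minimum at ωB97M-V/def2-TZVP//B3LYP-D3(BJ)/def2-SVP in the gas phase that comes to 1.4 kcal/mol.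

Now the zero of the count. One molecule closes on itself here, so there is one reactant to count from. The minimum at the reactant end of the path is a starting point of its own, and from it the calculation has a barrier in electronic energy above the minimum at the reactant end of the path at ωB97M-V/def2-TZVP//B3LYP-D3(BJ)/def2-SVP in the gas phase that comes to 1.6 kcal/mol.

Where does the step lead? The step has a -39.3 kcal/mol reaction energy in electronic energy between the minima at the two ends of the path at B3LYP-D3(BJ)/def2-SVP in the gas phase. The path shows a -47.5 kcal/mol reaction energy in electronic energy between the minima at the two ends of the path at ωB97M-V/def2-TZVP//B3LYP-D3(BJ)/def2-SVP in the gas phase.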